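`C/C(C1OCCO1)=[C:2]1/[CH2:3][C:5](=O)[O:8]1`

C3-C2 and C5-O8 are the bonds at issue in `C/C(C1OCCO1)=[C:2]1/[CH2:3][C:5](=O)[O:8]1>>CC(C1OCCO1)=[C:2]=[O:8].O=[C:5]=[CH2:3]`.

The step drawn here, read from left to right, is a [2+2] cycloreversion of a 4-alkylidene beta-lactone to two ketenes.

What is the molecule on the left? The reactant `C/C(=[C:2]1/[CH2:3][C:5](=O)[O:8]1)C1OCCO1` is built on a four-membered lactone ring. Its ring atoms, in drawn order, are C2, C3, C5 and O8. C3 is a methylene carbon with two hydrogens. C5 is the carbonyl carbon, with its oxygen outside the ring, and O8 links C5 to C2.

What sits on C2? Outside the ring, C2 has a double bond to a carbon that carries a methyl group and a dioxolane ring. That ring has five members, two of them oxygen atoms, and is attached through the carbon between those oxygens.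

Which bonds are gone on the right? C3-C2 breaks and C5-O8 breaks. These two bonds lie opposite each other in the ring.

Which bonds are new in kind? C3-C5 rises to a double bond, and O8-C2 rises to a double bond.

What are the two molecules on the right? In the ketene `CC(=[C:2]=[O:8])C1OCCO1`, C2 stands between O8 and the carbon with the methyl and dioxolane groups, double-bonded to each. In the ketene `[CH2:3]=[C:5]=O`, C5 stands between the methylene end C3 and the carbonyl oxygen.

Electronic energies in the gas phase are used throughout; by reaction energy is meant the difference between the separate, relaxed molecules of the two sides; both levels are run on one set of geometries, from B3LYP-D3(BJ)/def2-SVP.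

At B3LYP/def2-SVP this step's reaction energy is 25.8 kcal/mol; at B3LYP-D3(BJ)/def2-SVP it is 30.1 kcal/mol; the shift is +4.3 kcal/mol.

For this class (55 counted steps), the shift has its median at +3.9 kcal/mol; +3.2 kcal/mol to +5.5 kcal/mol holds eight of ten; this step, one of those counted, lies inside that span.

For a further step in this class, the class's rule gives that step's reaction energy at B3LYP-D3(BJ)/def2-SVP as the one at B3LYP/def2-SVP plus 3.9 kcal/mol; 1.6 kcal/mol is the margin, as far as that span reaches from the median; such a margin covers the move from one level to the other and says nothing of the error left at the second.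

Applied to this step, the rule turns 25.8 kcal/mol into 29.7 kcal/mol (plus 3.9 kcal/mol), where B3LYP-D3(BJ)/def2-SVP gives 30.1 kcal/mol, 0.4 kcal/mol away, inside the margin; if the 3.9 kcal/mol is left out, the gap comes to 4.3 kcal/mol.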